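`C[CH:7]=[CH2:1].[H]/N=[C:3](\N)[N:8](C)C`

The bonds to be made and broken are read off the atom labels C1, C3, C7 and N8 in `C[CH:7]=[CH2:1].[H]/N=[C:3](\N)[N:8](C)C>>[H]/N=[C:3](\N)[CH2:1][CH:7](C)[N:8](C)C`. The steps of one class all share one pattern of changing bonds between the same elements; in this step a carbon-carbon bond forms, a carbon-nitrogen bond forms, a carbon-nitrogen bond breaks and a carbon-carbon double bond becomes a single bond; the members are steps that start from two molecules, taken from a public data set and computed anew. Of a structure only the changing bonds, and which of them have an atom in common, decide on membership; 10 non-hydrogen atoms is the largest member's size.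

What are the two molecules? One is propene, with the double bond C7-C1. C1 is its methylene end, and C7 carries the methyl group and one hydrogen. The other is a guanidine, whose carbon C3 bears three nitrogens: an imine nitrogen with one hydrogen, an amino group, and N8, which carries two methyl groups.

Which bonds change between these atoms? C3-C1 forms, a new carbon-carbon bond from the guanidine carbon to the methylene end of propene. N8-C7 forms, a new bond from the dimethylamino nitrogen to the carbon that carries the methyl group. N8-C3 breaks, and C7-C1 drops to a single bond.

What do the reacting atoms make at the saddle point? C1, C3, N8 and C7 form a ring of four atoms there.

What is new in the product? C3 now bears C1 in place of N8, which makes it the carbon of an amidine. C7 now bears the dimethylamino group, and C1 is a methylene group linking C3 and C7.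

Gas phase, electronic energies, barriers from the separated molecules; the geometries come from B3LYP-D3(BJ)/def2-SVP. This step's barrier is 66.9 kcal/mol at B3LYP/def2-SVP and 57.4 kcal/mol at B3LYP-D3(BJ)/def2-SVP: it moves by -9.5 kcal/mol. The 217 steps of its class computed alike show -7.1 kcal/mol in the median for that change, eight of ten between -9.3 kcal/mol and -5.9 kcal/mol: this step lies under the lower end of that span. Take the barrier at B3LYP/def2-SVP of a next step computed alike and add the median of its class; the barrier at B3LYP-D3(BJ)/def2-SVP should lie within 2.2 kcal/mol of that: in the class itself that held for eight of ten or more of the steps. With nothing added this step's barriers at B3LYP/def2-SVP and at B3LYP-D3(BJ)/def2-SVP lie 9.5 kcal/mol apart; with the median added the sum reads 59.8 kcal/mol and misses by 2.4 kcal/mol: outside the allowance. This step belongs to the 217 steps counted.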